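Which bonds have to be made and broken in `C=C/[CH:1]=[N+:9](/C)[CH2-:6].COC(=O)C[C:7]#[CH:4]>>C=C[C@@H:1]1[N:9](C)[CH2:6][CH:4]=[C:7]1CC(=O)OC`?

The bonds to make are C1-C7 and C6-C4, and the drawing shows no bond broken outright.

The step drawn here, read from left to right, is a 1,3-dipolar cycloaddition of an azomethine ylide to an alkyne.

The ylide `C=C/[CH:1]=[N+:9](\[CH2-:6])C` is a chain of three atoms: C1, N9 and C6. C1 carries one hydrogen and a vinyl group and is double-bonded to N9. N9 bears a methyl group and the formal positive charge. C6 is a methylene carbon with the formal negative charge. The alkyne `[CH:4]#[C:7]CC(=O)OC` is a methyl ester with a terminal triple bond, C7-C4: C4 carries a hydrogen, and C7 carries a methylene carbon that links it to the ester group.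

In the product `C=C[C@H:1]1[C:7](CC(=O)OC)=[CH:4][CH2:6][N:9]1C`, a five-membered ring runs N9, C1, C7, C4, C6 and back to N9, and neither N9 nor C6 carries a formal charge. C1-N9 drops to a single bond, and the triple bond C7-C4 is now a double bond inside that ring. C1 is a stereocentre, bonded to N9, C7, the vinyl group and a hydrogen, and is drawn as one configuration.

A reaction energy is the difference between the separate, relaxed molecules of the two sides; the geometries come from B3LYP-D3(BJ)/def2-SVP and stay the same at both levels; the comparison is of electronic energies in the gas phase. For this step the calculation gives a reaction energy of -80.7 kcal/mol at B3LYP-D3(BJ)/def2-SVP and of -85.3 kcal/mol at ωB97M-V/def2-TZVP: a shift of -4.6 kcal/mol. Over 482 counted steps of this class, the median shift is -3.8 kcal/mol, with eight of ten between -5.5 kcal/mol and -1.4 kcal/mol; this step is among those counted and lies inside that span. With a further step of this class in hand, the estimate of the reaction energy at ωB97M-V/def2-TZVP is the value at B3LYP-D3(BJ)/def2-SVP less 3.8 kcal/mol, give or take 2.4 kcal/mol, that span's farthest reach from its median; such a margin covers the move from one level to the other and says nothing of the error left at the second. For this step the rule yields -80.7 kcal/mol less 3.8 kcal/mol, that is -84.5 kcal/mol; the calculation at ωB97M-V/def2-TZVP has -85.3 kcal/mol, 0.8 kcal/mol away, inside the margin.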